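`C[N-:8][N+:4]#[C:9]C(F)(F)F.C[C:6](C1OCCO1)=[CH2:5]`

The ring in which the bonds change has five atoms, N8, N4, C9, C6 and C5, as the reaction makes plain: `C[N-:8][N+:4]#[C:9]C(F)(F)F.C[C:6](C1OCCO1)=[CH2:5]>>C[N:8]1[N:4]=[C:9](C(F)(F)F)[C@@:6](C)(C2OCCO2)[CH2:5]1`. As drawn, from left to right, this step is a 1,3-dipolar cycloaddition of a nitrile imine to an alkene. The first partner, `C[N-:8][N+:4]#[C:9]C(F)(F)F`, supplies the three atoms N8, N4 and C9. N8 carries a methyl group and a negative formal charge. N4 carries a positive formal charge and is triply bonded to C9, and C9 bears the trifluoromethyl group. The second partner, `[CH2:5]=[C:6](C)C1OCCO1`, supplies the two atoms C5 and C6, joined by a double bond. C5 is a methylene end, and C6 bears a methyl group and one further substituent. That substituent is a ring of three carbons and two oxygens, and it stays intact in the drawn product.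

Two bonds form, C9-C6 and N8-C5, so the substituted alkene carbon meets the carbon of the trifluoromethyl side and the methylene end meets the methylated nitrogen. C6-C5 drops to a single bond, and the drawn bond between C9 and N4 goes from triple to double. In the drawn product, N8 and N4 carry no formal charge, and C6 is a stereocentre joined to C9, C5, the methyl group and the oxygen-bearing ring.

Unless something else is named, an energy here is an electronic energy at B3LYP-D3(BJ)/def2-SVP in the gas phase and a barrier is counted from the complex of the two partners. By bond order is meant the Wiberg bond order in the IAO basis, by charge the IAO charge. The atoms to look at are C9 with C6 and N8 with C5: once 26% of the stretch of the path in which the bonds change lies behind, the electronic energy at B3LYP-D3(BJ)/def2-SVP in the gas phase has come to 8.9 kcal/mol above the complex of the two partners; C9-C6 measures 2.45 Å (bond order 0.15), N8-C5 measures 2.50 Å (0.15). Where does the transition state lie? The transition state lies at 34% of the stretch of the path in which the bonds change. How high is the barrier? The calculation gives a 9.4 kcal/mol barrier in electronic energy above the complex of the two partners at B3LYP-D3(BJ)/def2-SVP in the gas phase, beside an 11.8 kcal/mol barrier in electronic energy above the complex of the two partners at ωB97M-V/def2-TZVP//B3LYP-D3(BJ)/def2-SVP in the gas phase. How far have the two forming bonds come at the transition state? At the transition state the two forming bonds stand, on average, at 22% of their change in bond order; under 40% counts as early and over 60% as late, so it is early; the per cent of the stretch measures something else, the place on the way. The path has a single stage. The bonds to read again are C9-C6 and N8-C5: once 99% of the stretch of the path in which the bonds change lies behind, the electronic energy at B3LYP-D3(BJ)/def2-SVP in the gas phase has come to 42.7 kcal/mol below the complex of the two partners; C9-C6 measures 1.66 Å (bond order 0.92), N8-C5 measures 1.61 Å (0.92). The path goes on beyond the point at 99% of that stretch: the energy there is still 20.9 kcal/mol above the minimum at the product end of the path. The step has a -63.6 kcal/mol reaction energy in electronic energy between the minima at the two ends of the path at B3LYP-D3(BJ)/def2-SVP in the gas phase.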